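The question is which bonds change in the step `C[N+:1](=[CH2:4])[N-:5]C(=O)C(F)(F)F.C/[CH:6]=[CH:9]\C=O>>C[N:1]1[CH2:4][C@@H:6](C)[C@@H:9](C=O)[N:5]1C(=O)C(F)(F)F`, and what barrier that step carries. The step drawn here, read from left to right, is a 1,3-dipolar cycloaddition of an azomethine imine to an alkene.

In the azomethine imine `[CH2:4]=[N+:1](C)[N-:5]C(=O)C(F)(F)F`, the middle atom N1 bears a methyl group and a positive formal charge. N1 is doubly bonded to C4, a methylene end with two hydrogens and no other substituent, and singly bonded to N5. N5 carries the negative formal charge and a trifluoroacetyl group, whose carbonyl carbon is attached directly to N5 and bears the trifluoromethyl group. In the alkene `C/[CH:6]=[CH:9]\C=O`, the double bond joins C6 and C9. C6 bears a methyl group and one hydrogen, and C9 bears a formyl group and one hydrogen; as drawn, the methyl and formyl groups stand cis across the double bond.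

Two bonds form: C4-C6 joins the methylene end to the carbon with the methyl group, and N5-C9 joins the acylated nitrogen to the carbon with the formyl group. C4-N1 drops to a single bond, and C6-C9 drops to a single bond. The transition state of this step is exo, with formyl as the reference group, and s-cis. The product `C[C@@H:6]1[CH2:4][N:1](C)[N:5](C(=O)C(F)(F)F)[C@@H:9]1C=O` contains a new five-membered ring of N1, C4, C6, C9 and N5, with no formal charge on either nitrogen, and C6 and C9 are now stereocentres.

Both barriers start from the separated molecules; B3LYP-D3(BJ)/def2-SVP is the level of geometries, harmonic frequencies and energies alike; the gases are ideal, 1 atm each, 298.15 K; in this class two molecules meet at the saddle point. To the electronic barrier are added the changes in zero-point energy and thermal enthalpy and the entropy term, which is minus the temperature times the change in entropy. On this step a correction of +15.6 kcal/mol links the electronic barrier, 4.0 kcal/mol, to the barrier in free energy, 19.6 kcal/mol. +14.6 kcal/mol is the entropy term by itself: where two molecules moved and turned freely, one unit does so at the saddle point, and the rest has become vibration. The class is counted over 339 steps: their median correction is +15.1 kcal/mol, and four in five of them fall between +14.2 kcal/mol and +16.0 kcal/mol; the step told here lies inside that range. On a further step of the class add 15.1 kcal/mol to the electronic barrier and keep a margin of 0.9 kcal/mol: that held in at least four of five counted steps. For this step the sum is 19.1 kcal/mol, the computed barrier 19.6 kcal/mol: a gap of 0.5 kcal/mol, inside the margin. B3LYP-D3(BJ)/def2-SVP puts this step's electronic barrier too low: on the same geometries ωB97M-V/def2-TZVP gives 11.2 kcal/mol.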